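Question: for the ring closure `N[c:2]1[n:3][c:5](O)o[cH:1]1>>N[C:2]1=[N:3][C:5]2(O)O[CH:1]21`, follow the path from the reactant end to the product end and say where the transition state lies and how high the barrier is.

Answer. Start with what the drawn structures show. The reactant `N[c:2]1[n:3][c:5](O)o[cH:1]1` is a ring of five atoms that holds one oxygen and one nitrogen. C1 carries a hydrogen and is bonded to the ring oxygen and to C2. C2 carries the amino group and is bonded to N3. C5 carries the hydroxy group and stands between N3 and the ring oxygen. C1 and C5 are thus both neighbours of the ring oxygen, and in the reactant they have no bond to each other.

In the product `N[C:2]1=[N:3][C:5]2(O)O[CH:1]21` this is the one new link: C5-C1 forms. C1, C5 and the oxygen between them then make up a small ring of three atoms, and C1, C2, N3 and C5 make up a ring of four atoms that shares the C5-C1 edge with it. The amino group stays on C2, the hydroxy group stays on C5, and the hydrogen stays on C1. No bond of the drawn reactant breaks. Around the ring the orders shift: in the product C2-N3 is drawn as a double bond, while C2-C1 and C5-N3 are drawn as single bonds. At the transition state the reacting atoms C1, C2, N3 and C5 form the ring of four atoms, while the ring of three atoms runs through C1, C5 and the ring oxygen, which is a spectator.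

Three things are open. How long is C5-C1 at each place on the path, and what is its bond order there? Where in the course of the bond changes does the top of the energy profile stand? How high is that top?

Two conventions come in here. On the bonds, bond orders are Wiberg bond orders in the IAO basis. On the energies, what follows is electronic energy at B3LYP-D3(BJ)/def2-SVP in the gas phase wherever nothing else is named, with each barrier counted from the minimum at the reactant end of the path.

Look at the distance between the two carbon atoms beside the ring oxygen near the start of the bond changes: 4% into the stretch of the path in which the bonds change, the electronic energy at B3LYP-D3(BJ)/def2-SVP in the gas phase stands at 71.3 kcal/mol above the minimum at the reactant end of the path; C5-C1 is 1.91 Å long (bond order 0.15).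

The next thing to ask is where the top of the profile stands. In the computed path, the transition state comes at 33% of the stretch of the path in which the bonds change. For the height of that top, the path's own level yields a barrier in electronic energy above the minimum at the reactant end of the path at B3LYP-D3(BJ)/def2-SVP in the gas phase that comes to 76.9 kcal/mol. An energy on the same geometries at the second level comes out as a barrier in electronic energy above the minimum at the reactant end of the path at ωB97M-V/def2-TZVP//B3LYP-D3(BJ)/def2-SVP in the gas phase that comes to 73.2 kcal/mol.

How far along is the new bond when it counts as half made? By its bond order, C5-C1 is half changed at 37% of the stretch of the path in which the bonds change. How many stages does the path have? As for its shape, the path has a single stage.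

What remains is to look at the same pair of carbon atoms on the product side of the top, with an eye on the length and the bond order of the closing edge and on the energy that goes with them: 47% into the stretch of the path in which the bonds change, the electronic energy at B3LYP-D3(BJ)/def2-SVP in the gas phase stands at 75.8 kcal/mol above the minimum at the reactant end of the path; C5-C1 is 1.67 Å long (bond order 0.60).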